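What could the forecaster see here, and what not? It had the structures and the list of changing bonds. It had no number of any kind. The drawn step reads `n1c(c2cc(c(OC)cc2c(NC(OCC=C)=O)[c:2]1[O-:6])OC)C.[CH2:1]([Br:5])C=C>>c12c(n[c:2](c(c2cc(c(c1)OC)OC)NC(OCC=C)=O)[O:6][CH2:1]C=C)C.[Br-:5]`. What happens here is a halide displacement at carbon by an aryloxide. The first reactant is the substrate, and the second is the allyl bromide. What can be read off the drawing? In the substrate O6 carries the formal negative charge and is bonded to C2, a ring carbon next to the ring nitrogen. In the allyl bromide C1 is the methylene carbon, bonded to Br5 and to the vinyl group. On the right O6 is bonded to C1 and Br5 stands as a bromide ion. So O6-C1 forms and C1-Br5 breaks.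

What would have to be weighed from that alone? The forecaster reasoned that the charge on O6 would spread into the ring nitrogen and the ring system. It concluded that this oxygen would be less reactive than a simple alkoxide and somewhat less reactive than a phenoxide. The forecaster thought the carbamate hydrogen would stabilise O6 by a contact in the reactants, and that this contact should weaken at the saddle point. On the other side, the vinyl group should overlap with the breaking and forming bonds at C1. Bromide should be a good leaving group. The forecaster concluded that these opposing effects would net out in one figure for the barrier. It reasoned that C1-Br5 would be stretched at the transition state, and that O6-C1 would be long compared with the product ether.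

How high is the climb, then? The neural network potential OrbMol v2 provided both energies and geometries. Gas-phase free energy (low modes treated after Grimme, 1 atm and 298 K) is meant, measured from the complex of the two partners, where nothing else is named. The calculation arrives at a barrier of 13.3 kcal/mol. The blind forecast of 13.0 kcal/mol for the barrier lies 0.3 kcal/mol under the calculated value. The path was traced from a single initial conformer.

The saddle point itself comes next. Charges and Wiberg bond orders were taken from GFN2-xTB. How much bonding does each reacting atom carry there? The saddle point has O6-C1 with a bond order of 0.27 at the saddle and C1-Br5 with a bond order of 0.48. Beside them stands C2-O6 with a bond order of 1.34. And what of the charge between the two reactants? The substrate has given up charge at the saddle point, and the allyl bromide has taken up charge at the transition state.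

That leaves the distances. Take C1-Br5, the bond that breaks. The reactants hold a C1-Br5 distance of 1.98 Å at the path's start. The computed saddle point has C1-Br5 at 2.46 Å at the saddle. The guess of 2.35 Å for C1-Br5 is 0.11 Å shorter than the calculated value.

Now O6-C1, the bond that forms. The product holds an O6-C1 distance of 1.43 Å at the end of the path. The transition state shows O6-C1 measuring 2.07 Å in the transition state. The guess of 2.03 Å for O6-C1 is 0.04 Å shorter than the calculated value. The potential mimics ωB97M-V/def2-TZVPD.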